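Start with the groups around the carbonyl carbon of the ketone `C[C:4]1=[C:7](c2ccc(C#N)cc2)[CH2:8][C:2](=[O:6])[CH2:5]1`, a five-membered all-carbon ring. C2 carries O6 as its carbonyl oxygen and has two methylene neighbours, C5 and C8. C5 is joined to C4, which bears a methyl group. C8 is joined to C7, which bears a para-cyanophenyl group. C4 and C7 share the ring's one carbon-carbon double bond, so that double bond lies across the ring from C2. The whole reaction, with its labels, is `C[C:4]1=[C:7](c2ccc(C#N)cc2)[CH2:8][C:2](=[O:6])[CH2:5]1>>C[C:4]([C:7](c1ccc(C#N)cc1)=[CH2:8])=[CH2:5].[C-:2]#[O+:6]`. As drawn, from left to right, this step is a cheletropic loss of carbon monoxide from a cyclic ketone to a diene. Two bonds break, C8-C2 and C5-C2, and these are the only two bonds that join C2 to the ring. C2 departs with O6 as the carbon monoxide `[C-:2]#[O+:6]`. C2-O6 is a double bond in the ketone and a triple bond in that small molecule, which is drawn with a formal negative charge on C2 and a formal positive charge on O6. In the ring that remains open, C7-C4 drops to a single bond. C8-C7 rises to a double bond, and so does C4-C5. The ring is gone in the diene `[CH2:5]=[C:4](C)[C:7](=[CH2:8])c1ccc(C#N)cc1`, and C5 and C8 are its two terminal methylene ends.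

Both barriers are electronic energies in the gas phase, counted from the reactant at its lowest located minimum, on geometries from B3LYP-D3(BJ)/def2-SVP. This step's barrier reads 55.3 kcal/mol at M06-2X/def2-TZVP and 57.3 kcal/mol at ωB97M-V/def2-TZVP, a move by +2.0 kcal/mol. Of its class 386 steps are computed alike: for them that move has a median of +2.4 kcal/mol, and eight of ten lie between +2.0 kcal/mol and +2.7 kcal/mol: this step lies at the lower edge of that span. For a next step of this class computed alike, add the class's median to its barrier at M06-2X/def2-TZVP and allow 0.4 kcal/mol either way for the barrier at ωB97M-V/def2-TZVP: in the class itself that held for eight of ten or more of the steps. Left as it stands, this step's 55.3 kcal/mol at M06-2X/def2-TZVP lies 2.0 kcal/mol from its barrier at ωB97M-V/def2-TZVP; the sum with the median, 57.7 kcal/mol, is 0.4 kcal/mol off, within the allowance. This step is one of the 386 steps counted.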